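A forecaster sitting down with this step could see the drawn structures and which bonds change, the way a chemist sees a scheme on a whiteboard. It could see no number from any calculation. What it had in front of it was this: `COC[S@@:1](=O)[O:9][CH2:4][C:6]#[CH:5]>>COC[S@:1](=O)([CH:5]=[C:6]=[CH2:4])=[O:9]`. As drawn, from left to right, this step is a [2,3] rearrangement of a propargyl sulfinate to an allenyl sulfone.

Reading the left side, S1 carries a methoxymethyl group, a double-bonded oxygen and O9. From O9 the chain runs to the methylene carbon C4, and C4 is joined to C6, the inner carbon of a terminal alkyne that ends in C5. On the right side, sulfur holds C5 directly, and O9 sits on sulfur as a second double-bonded oxygen. The three carbons now form an allene with its methylene end at C4. One bond forms, C5-S1, and one breaks, C4-O9. C6-C4 rises to a double bond, O9-S1 rises to a double bond, and the triple bond C5-C6 becomes a double bond. The chain from S1 through O9, C4 and C6 to C5 holds five atoms, so the new bond closes a ring of five.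

The forecaster pictured the sulfur lone pair reaching for C5 across that ring. The forecaster reasoned that bending the straight alkyne toward sulfur should cost energy. The barrier was thought to stand above that of a plain bond rotation and to stay within reach of mild heating. The forecaster argued that a large atom like sulfur would make long bonds to carbon even when complete. The forming bond to C5 should therefore still be long at the transition state. The forecaster judged the step strongly downhill because new sulfur-carbon and sulfur-oxygen bonds would replace weaker single bonds. A step of that kind should leave the breaking carbon-oxygen bond only moderately stretched. The forecaster concluded that the transition state would lie roughly midway between the two ends. It reasoned its way to one figure for the barrier and one distance for each of the two bonds.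

The optimised saddle point has a single imaginary frequency of 170i cm-1. Start with the bond to sulfur, where the path ends on a C5-S1 distance of 1.80 Å at the product end of the path. Back at the transition state, the structure has a C5-S1 distance of 1.92 Å at the transition state. The forecast of 2.45 Å for C5-S1 was 0.53 Å too long.

The carbon-oxygen bond comes next. It starts with a C4-O9 distance of 1.43 Å at the reactant end of the path, and the saddle point stretches this to a C4-O9 distance of 1.60 Å at the transition state. The forecast of 2.05 Å for C4-O9 was 0.45 Å too long.

How far have these bonds come? By bond order is meant the Wiberg bond order in the IAO basis, by charge the IAO charge, at B3LYP-D3(BJ)/def2-SVP. The structure has C5-S1 with a bond order of 0.64 at the transition state and C4-O9 with a bond order of 0.71. Around the ring stand C6-C4 with a bond order of 1.21, O9-S1 with a bond order of 0.85 and C5-C6 with a bond order of 2.06. Measured against the two ends of the path, C5-S1 has covered 86% of the way to its product bond order, and C4-O9 has covered 25% of the way to its product bond order. At the transition state, C5-S1 is further along than C4-O9. The two forming and breaking bonds have made 55% of their change in bond order on average at the transition state, with a synchronicity of 0.45 at the transition state. The blind forecast that the transition state would be central holds: this is a central transition state.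

The motion through the saddle point can be split between the same pair of bonds. C5-S1 makes up 55% of the stretching of the two forming and breaking bonds in the imaginary mode, and C4-O9 makes up 45% of the stretching of the two forming and breaking bonds in the imaginary mode.

The charges come next, atom by atom. S1 starts with a charge of 1.18 e on S1 at the reactant end of the path and stands at a charge of 1.60 e on S1 at the transition state. The calculation has a charge of -0.21 e on C5 at the reactant end of the path, then a charge of -0.37 e on C5 at the transition state. For the oxygen that leaves C4, the values are a charge of -0.57 e on O9 at the reactant end of the path and a charge of -0.64 e on O9 at the transition state.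

Now the energies. Barriers are counted from the minimum at the reactant end of the path; unless something else is named they are given in electronic energy, in the gas phase, at PBE0-D3(BJ)/def2-TZVP//B3LYP-D3(BJ)/def2-SVP. Across the whole step, the calculation arrives at a reaction energy of -20.0 kcal/mol in electronic energy between the minima at the two ends of the path at PBE0-D3(BJ)/def2-TZVP//B3LYP-D3(BJ)/def2-SVP in the gas phase. Two solvents can be set beside the gas phase. For the polar one, going from the gas phase to the SMD (solvation model based on density) continuum model of acetonitrile at B3LYP-D3(BJ)/def2-SVP, in electronic energy, lowers the barrier, counted from the reactant at its lowest located minimum, by 4.4 kcal/mol. For the other, going from the gas phase to the SMD (solvation model based on density) continuum model of toluene at B3LYP-D3(BJ)/def2-SVP, in electronic energy, lowers the barrier, counted from the reactant at its lowest located minimum, by 2.0 kcal/mol. Level by level, the barrier in electronic energy above the minimum at the reactant end of the path in the gas phase, always with the saddle point and the minima on both sides as optimised at B3LYP-D3(BJ)/def2-SVP, comes to 33.2 kcal/mol at B3LYP-D3(BJ)/def2-SVP, 36.1 kcal/mol at M06-2X/6-311+G(d,p), 33.9 kcal/mol at M06-2X/6-31G(d), 31.1 kcal/mol at M06-2X/def2-TZVP and 21.6 kcal/mol at PBE0-D3(BJ)/def2-TZVP. The blind forecast of 28.0 kcal/mol for the barrier in electronic energy above the minimum at the reactant end of the path at PBE0-D3(BJ)/def2-TZVP//B3LYP-D3(BJ)/def2-SVP in the gas phase was 6.4 kcal/mol too high.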